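For the step `CS[C:4]1=[CH:6][C@@H:1]2[O:5][C:10](=O)[C@@:2]1(Cl)[CH:11]=[CH:3]2>>O=[C:10]=[O:5].CS[c:4]1[c:2](Cl)[cH:11][cH:3][cH:1][cH:6]1`, how far along its path does the saddle point lie, and where does that put it among the steps of its class?

Start with the groups on and beside the reacting atoms of the reactant `CS[C:4]1=[CH:6][C@H:1]2[CH:3]=[CH:11][C@:2]1(Cl)[C:10](=O)[O:5]2`. C2 is a bridgehead carbon and carries a chlorine atom. Its neighbour C4 carries the methylthio group, attached through sulfur, and C4 is joined by a double bond to C6, which carries one hydrogen. C1, the other bridgehead, carries one hydrogen and is bonded to the ring oxygen O5. C10 is the carbonyl carbon of a ring ester: it carries a doubly bonded oxygen and is joined to C2 on one side and to O5 on the other. The remaining bridge is made of C11 and C3, each carrying one hydrogen and joined by a double bond, with C11 on C2 and C3 on C1. Three bridges of two atoms each thus link C1 and C2: C6 with C4, C3 with C11, and O5 with C10. The products are carbon dioxide `O=C=O` and the arene `CSc1ccccc1Cl`, a benzene ring carrying chlorine and the methylthio group on neighbouring carbons.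

The step drawn here, read from left to right, is a retro-Diels-Alder loss of carbon dioxide from the bicyclic adduct of a 2-pyrone and an alkyne.

Two bonds break, C2-C10 and C1-O5, and both of them tie the ester bridge to a bridgehead. No bond forms between atoms that were apart in the adduct. C10 leaves with both its oxygens, and O5-C10 rises to a double bond in carbon dioxide. The six remaining carbons, in ring order C2, C11, C3, C1, C6 and C4, make up the benzene ring of the arene. C2-C11, C2-C4, C3-C1 and C1-C6, drawn single in the adduct, gain double-bond character in that ring. C11-C3 and C4-C6, drawn double in the adduct, become bonds of the same ring. The chlorine atom stays on C2 and the methylthio group on C4, while C1, C6, C3 and C11 each keep their hydrogen.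

At B3LYP-D3(BJ)/def2-SVP in the gas phase: electronic energies, counted from the minimum at the reactant end of the path; a bond's progress is the share made of its change in Wiberg bond order between the path's two ends. 12.6 kcal/mol up to the saddle point, -55.9 kcal/mol from end to end of the path. The saddle point has C2-C10 at 1.78 Å (bond order 0.62) and C1-O5 at 1.91 Å (bond order 0.45). At the saddle point the two breaking bonds have come 39% of their way on the mean; its class, 372 steps computed alike, has a median of 39%, with eight of ten from 36% to 41%: this step lies inside that span. Cut in two at their median reaction energy, -53.4 kcal/mol, these steps stand so: the more downhill half has its saddle points at a median of 39%, the other half at 39%: within a point of each other: in this class the two halves do not part; this step is of the more downhill half. From class to class: of the 167 classes computed alike, the third whose median reaction energies are the most downhill (-107.9 kcal/mol to -35.0 kcal/mol) has its classes' saddle points at a median of 26%, the middle third 39%, the third at the uphill end (-7.8 kcal/mol to +38.4 kcal/mol) 51%; this step's class, at -53.4 kcal/mol, is of the first third; for related steps textbooks know this direction, the more downhill the earlier the saddle point, as the Hammond postulate. Of every 100 steps of this step's class 0 have the bond in C2-C10's place further along at the saddle point, 83 the one in C1-O5's place, and in 17 the two are level or no call can be made; in this step C1-O5 is the further along. In this step's class the bonds have come within 3 points of the class's median in eight of ten or more of the steps: so much to allow for on a next step of the class.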